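Student: What changes in this step, atom by atom, and what margin do I keep on a further step of its class?

Tutor: Start with the drawing, `[N-:7]=[N+:3]=[O:2].C[Si](C)(C)[C:1](C)=[CH2:6]>>C[Si](C)(C)[C@@:1]1(C)[N:7]=[N:3][O:2][CH2:6]1`, and look at what sits on the reacting atoms. On the alkene, C1 carries a trimethylsilyl group and a methyl group and holds no hydrogen, while C6 is a methylene end with two hydrogens.

As drawn, from left to right, this step is a 1,3-dipolar cycloaddition of nitrous oxide to an alkene.

The other partner, nitrous oxide, is a chain of three atoms, N7, N3 and O2, drawn with a double bond on each side of N3, a formal negative charge on N7 and a formal positive charge on N3. The product is a five-membered ring of C1, N7, N3, O2 and C6, with a double bond between the two nitrogens and no formal charges. Two bonds are new on the product side: O2-C6 forms at the methylene end, and N7-C1 forms at the carbon that bears silicon. C6-C1 drops to a single bond, and O2-N3 drops to a single bond. In the product C1 is a stereocentre, drawn as one configuration, with silicon, the methyl carbon, N7 and C6 as its four neighbours.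

Reaction energies are differences between the separate, relaxed molecules of the two sides; one set of geometries, optimised at B3LYP-D3(BJ)/def2-SVP, serves both levels; the energies are electronic, in the gas phase. From M06-2X/def2-TZVP to ωB97M-V/def2-TZVP this step's reaction energy goes from -10.6 kcal/mol to -12.3 kcal/mol; that is a shift of -1.7 kcal/mol. Within the class, over 284 counted steps, the median shift is -2.3 kcal/mol and eight of ten fall between -2.9 kcal/mol and -1.8 kcal/mol; this step is among those counted and lies over that span. With a further step of this class in hand, the reaction energy at ωB97M-V/def2-TZVP is estimated as the one at M06-2X/def2-TZVP less 2.3 kcal/mol, give or take 0.6 kcal/mol (how far that span reaches from its median); the margin is on the shift between the two levels alone, not on how accurate either level is. Applied to this step, the rule turns -10.6 kcal/mol into -12.9 kcal/mol (less 2.3 kcal/mol); the value computed at ωB97M-V/def2-TZVP is -12.3 kcal/mol; the two values lie 0.6 kcal/mol apart, inside the margin; without the median shift the two values lie 1.7 kcal/mol apart; a step beyond the span's end nearer the median can still lie inside the margin, which is the span's longer side.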